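`CC(=O)OC[C:1]1=[CH:2][CH:6]=[CH:9][S:4][C:7]1(C)C`

Two methyl groups on C7, an acetoxymethyl group on its neighbour C1, one hydrogen on C9: you can read all of that straight off the drawing, `CC(=O)OC[C:1]1=[CH:2][CH:6]=[CH:9][S:4][C:7]1(C)C>>CC(=O)OC[C:1](/[CH:2]=[CH:6]\[CH:9]=[S:4])=[C:7](C)C`. As drawn, from left to right, this step is a six-electron ring opening of a 2H-thiopyran, in which the bond from sulfur to the saturated ring carbon breaks, to an open-chain thiocarbonyl compound with a cis middle double bond.

What is the molecule on the left? It is a six-membered ring with one sulfur in it. Walk along that ring and you meet C1, C2, C6, C9, S4 and C7, with C7 joined back to C1; the double bonds are drawn at C1-C2 and C6-C9. And the molecule on the right? It is an isomer, an open chain running from C7 through C1, C2, C6 and C9 to S4, with S4 bonded to C9 alone.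

Which bond is gone? S4-C7 breaks. Which connection is new? You will find none on the product side, because every bond there joins atoms that are already joined on the left. What happens to the double bonds? S4-C9 rises to a double bond, C7-C1 rises to a double bond and C2-C6 rises to a double bond, while C1-C2 drops to a single bond and C6-C9 drops to a single bond. What sits on the new C7-C1 double bond? It carries four carbon substituents: the two methyl groups at C7, and the acetoxymethyl group and C2 at C1.

Only the level of the energy changes: the geometries are those of B3LYP-D3(BJ)/def2-SVP; the energies are electronic, in the gas phase; a reaction energy is the difference between the reactant and the product, each at its lowest located minimum. This step's reaction energy is 17.8 kcal/mol at M06-2X/def2-TZVP and 19.5 kcal/mol at ωB97M-V/def2-TZVP; the shift is +1.7 kcal/mol. In this class, with 290 steps counted, the shift has its median at +1.4 kcal/mol; +0.8 kcal/mol to +1.7 kcal/mol holds eight of ten; this step, one of those counted, lies at the upper end of that span. For a further step in this class, add 1.4 kcal/mol to its reaction energy at M06-2X/def2-TZVP to estimate the one at ωB97M-V/def2-TZVP, allowing 0.6 kcal/mol, as far as that span reaches from the median; what the margin covers is the shift's spread among the counted steps, not the error of either level. For this step the rule yields 17.8 kcal/mol plus 1.4 kcal/mol, that is 19.2 kcal/mol, against 19.5 kcal/mol at ωB97M-V/def2-TZVP; 0.3 kcal/mol apart, inside the margin.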